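The reaction is drawn as `Cc1cccc([C:8](=[O:4])[CH2:2][SiH:1](C)C)c1>>Cc1cccc([C:8]([O:4][SiH:1](C)C)=[CH2:2])c1`: on the left stands a ketone, its carbonyl carbon C8 flanked by a benzene ring and by the methylene carbon C2, with a dimethylsilyl group on C2. As drawn, from left to right, this step is a 1,3-shift of a silyl group from carbon to oxygen. In the reactant `Cc1cccc([C:8](=[O:4])[CH2:2][SiH:1](C)C)c1`, Si1 carries four groups: C2, two methyl groups and one hydrogen. C2 has two hydrogens and links Si1 to C8. C8 bears O4 through a double bond, C2 through a single bond, and one carbon of the benzene ring, on which a methyl group stands meta to C8. O4 is a terminal oxygen, bonded to C8 alone. Si1 and O4 share no bond on the left; C2 and C8 stand between them along the chain. The product `[CH2:2]=[C:8]([O:4][SiH:1](C)C)c1cccc(C)c1` is a silyl enol ether and an isomer of the reactant, and both structures are drawn neutral. One bond forms, one breaks and two change their order. Si1-O4 forms, and O4 now bridges Si1 and C8. Si1-C2 breaks, and Si1 now bears O4, the two methyl groups and its hydrogen. C2-C8 rises to a double bond, and C2 is now a terminal methylene carbon with its two hydrogens. C8-O4 drops to a single bond, and C8 now bears O4, C2 and the benzene ring. The ring, its methyl group and the hydrogen on silicon appear on both sides with the same bonds. Both barriers count from the reactant at its lowest located minimum, at B3LYP-D3(BJ)/def2-SVP in the gas phase, with geometries and harmonic frequencies of that level; in this class one molecule passes through the saddle point. Zero-point energy is what a molecule's vibrations keep at absolute zero; a barrier takes in its change from starting point to saddle point. In electronic energy 32.1 kcal/mol, with zero-point energy 31.2 kcal/mol: this reaction's correction comes to -0.9 kcal/mol. Over 135 counted reactions of the class: a median of -1.0 kcal/mol, -1.2 kcal/mol to -0.8 kcal/mol for four in five. For a further reaction of the class: its electronic barrier less 1.0 kcal/mol, margin 0.2 kcal/mol: enough in at least four of five counted reactions. Here: 31.1 kcal/mol with the median correction, 31.2 kcal/mol by the calculation: 0.1 kcal/mol apart, inside the margin.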